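Question: how high is the barrier of the step `COc1cccc[n:9]1.C=CC[CH2:3][Br:2]>>C=CC[CH2:3][n+:9]1ccccc1OC.[Br-:2]`, and which quantity does that figure name?

Answer. In `COc1cccc[n:9]1` the ring nitrogen N9 has a methoxy group on the ring carbon beside it. In `C=CC[CH2:3][Br:2]` the bromine Br2 sits on the primary carbon C3, which has one methylene neighbour, and the vinyl group stands one carbon further along the chain. The N9-C3 bond forms and the C3-Br2 bond breaks. This turns the two neutral molecules into the cation `C=CCC[n+]1ccccc1OC` and the anion `[Br-]`.

The step drawn here, read from left to right, is a Menshutkin-type alkylation of an azine at nitrogen by an alkyl halide.

From the structures alone, the forecaster reasoned that C3 should lie open to attack from the side opposite Br2. The vinyl group was thought to stand too far from C3 to help or to cost much. The forecaster expected the methoxy group to make the lone pair on N9 less available and to get in the way of the incoming alkyl group. It expected a barrier above that of a simple pyridine with a methyl halide. For the whole step, the forecaster argued that a strong new carbon-nitrogen bond should outweigh the weaker carbon-bromine bond. It expected the products to lie below the reactants, with the weakened nucleophile and the cost of separating the charges holding that gap down.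

Barriers are counted from the separated molecules; the geometries were optimised in that medium too; unless something else is named they are given in electronic energy, in a conductor-like polarizable continuum model of acetonitrile, at ωB97M-V/def2-TZVP//B3LYP-D3(BJ)/ma-def2-SVP (with p functions on hydrogen).

The saddle point of this step stands at a barrier of 18.3 kcal/mol in electronic energy above the separated molecules at ωB97M-V/def2-TZVP//B3LYP-D3(BJ)/ma-def2-SVP (with p functions on hydrogen) in a conductor-like polarizable continuum model of acetonitrile. The blind forecast of 28.0 kcal/mol for the barrier in electronic energy above the separated molecules at ωB97M-V/def2-TZVP//B3LYP-D3(BJ)/ma-def2-SVP (with p functions on hydrogen) in a conductor-like polarizable continuum model of acetonitrile lies 9.7 kcal/mol over the calculated value.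

The kinds of energy come next, each taken on the same saddle point. With the vibrational ground state included, the calculation has a barrier of 18.6 kcal/mol in electronic energy with zero-point energy above the separated molecules at ωB97M-V/def2-TZVP//B3LYP-D3(BJ)/ma-def2-SVP (with p functions on hydrogen) in a conductor-like polarizable continuum model of acetonitrile. As an enthalpy, the step comes to a barrier of 19.0 kcal/mol in enthalpy above the separated molecules at ωB97M-V/def2-TZVP//B3LYP-D3(BJ)/ma-def2-SVP (with p functions on hydrogen) in a conductor-like polarizable continuum model of acetonitrile. The harmonic treatment of the free energy yields a barrier of 29.3 kcal/mol in free energy (harmonic, 1 atm) above the separated molecules at ωB97M-V/def2-TZVP//B3LYP-D3(BJ)/ma-def2-SVP (with p functions on hydrogen) in a conductor-like polarizable continuum model of acetonitrile. Treating the low modes after Grimme yields a barrier of 31.3 kcal/mol in free energy (low modes after Grimme, 1 atm) above the separated molecules at ωB97M-V/def2-TZVP//B3LYP-D3(BJ)/ma-def2-SVP (with p functions on hydrogen) in a conductor-like polarizable continuum model of acetonitrile.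

The standard state of a free energy for dissolved molecules is the reference concentration, or pressure, to which the free energy of each species is referred. The other standard state gives a barrier of 27.4 kcal/mol in free energy (harmonic, 1 M) above the separated molecules at ωB97M-V/def2-TZVP//B3LYP-D3(BJ)/ma-def2-SVP (with p functions on hydrogen) in a conductor-like polarizable continuum model of acetonitrile. With the low modes after Grimme, that state gives a barrier of 29.4 kcal/mol in free energy (low modes after Grimme, 1 M) above the separated molecules at ωB97M-V/def2-TZVP//B3LYP-D3(BJ)/ma-def2-SVP (with p functions on hydrogen) in a conductor-like polarizable continuum model of acetonitrile.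

The method is the next thing to vary, while the geometries stay as they were. The barrier in electronic energy above the separated molecules in a conductor-like polarizable continuum model of acetonitrile, always with the saddle point and the minima on both sides as optimised at B3LYP-D3(BJ)/ma-def2-SVP (with p functions on hydrogen), comes to 12.8 kcal/mol at B3LYP-D3(BJ)/ma-def2-SVP (with p functions on hydrogen), 13.9 kcal/mol at B3LYP-D3(BJ)/def2-TZVP, 19.5 kcal/mol at M06-2X/def2-TZVP, 17.1 kcal/mol at PBE0-D3(BJ)/def2-TZVP and 18.3 kcal/mol at ωB97M-V/def2-TZVP.

Last comes the surrounding medium. Going from the gas phase to a conductor-like polarizable continuum model of dichloromethane at B3LYP-D3(BJ)/ma-def2-SVP (with p functions on hydrogen), both on the geometries optimised in a conductor-like polarizable continuum model of acetonitrile, in electronic energy, lowers the barrier, counted from the separated molecules, by 6.9 kcal/mol. Likewise, going from the gas phase to a conductor-like polarizable continuum model of acetonitrile at B3LYP-D3(BJ)/ma-def2-SVP (with p functions on hydrogen), both on the geometries optimised in a conductor-like polarizable continuum model of acetonitrile, in electronic energy, lowers the barrier, counted from the separated molecules, by 7.8 kcal/mol. In the same comparison, going from the gas phase to a conductor-like polarizable continuum model of water at B3LYP-D3(BJ)/ma-def2-SVP (with p functions on hydrogen), both on the geometries optimised in a conductor-like polarizable continuum model of acetonitrile, in electronic energy, lowers the barrier, counted from the separated molecules, by 8.0 kcal/mol.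

On the energy of the whole step: the blind forecast of -6.0 kcal/mol for the reaction energy in electronic energy between the separate, relaxed molecules of the two sides at ωB97M-V/def2-TZVP//B3LYP-D3(BJ)/ma-def2-SVP (with p functions on hydrogen) in a conductor-like polarizable continuum model of acetonitrile lies 9.9 kcal/mol over the calculated value. The calculation arrives at a reaction energy of -15.9 kcal/mol in electronic energy between the separate, relaxed molecules of the two sides at ωB97M-V/def2-TZVP//B3LYP-D3(BJ)/ma-def2-SVP (with p functions on hydrogen) in a conductor-like polarizable continuum model of acetonitrile. The path itself spans a reaction energy of -17.9 kcal/mol in electronic energy between the minima at the two ends of the path at ωB97M-V/def2-TZVP//B3LYP-D3(BJ)/ma-def2-SVP (with p functions on hydrogen) in a conductor-like polarizable continuum model of acetonitrile. That path also shows a reaction energy of -21.5 kcal/mol in electronic energy between the minima at the two ends of the path at B3LYP-D3(BJ)/ma-def2-SVP (with p functions on hydrogen) in a conductor-like polarizable continuum model of acetonitrile.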